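Start with what the drawing shows. The reactant `[H]/[N:2]=[CH:4]/[CH:9]1C(=C)N[C:7]1=C` is a four-membered ring made of a ring nitrogen, two carbons that each carry an exocyclic methylene group, and C9. C7 is one of the two methylene-bearing carbons and is bonded both to the ring nitrogen and to C9. C9 carries the side chain: the imine carbon C4, which is doubly bonded to N2, and N2 bears a hydrogen. The product `C=C1N[C:7](=C)[NH:2][CH:4]=[CH:9]1` is a six-membered ring that takes N2 and C4 into the ring. To get there, C7-C9 breaks and N2-C7 forms. In the drawing N2-C4 drops to a single bond and C4-C9 rises to a double bond. The reacting atoms N2, C4, C9 and C7 form a ring of four atoms at the transition state.

What would one expect from the structures alone? The forecaster reasoned that a synchronous shift of C7 across the three-atom unit should have no good orbital route, so that the two bond changes would be unequal in timing. It reasoned that positive charge growing at C7 would be spread onto its methylene group and onto the ring nitrogen, but it was mistaken about the methylene group, whose π bond is orthogonal to the emptying orbital at C7 and cannot delocalise that charge. It thought that negative charge at C9 would be spread through the imine onto N2 and onto the other methylene group. The opening of the small ring was expected to push the cleavage along as well. The forecaster concluded that C7-C9 would go before N2-C7, and that the path would show two stages through one transition state. The forecaster judged that charge separation would cost energy while delocalisation would give some back, and it guessed its barrier from that balance. The transition state was expected to be central, since the forecaster pictured it with C7-C9 stretched and the new bond still long.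

Now the computed path. For what follows, the level is B3LYP-D3(BJ)/def2-SVP in the gas phase and the energies are given in electronic energy, unless something else is named; a barrier is counted from the minimum at the reactant end of the path. Also, bond orders are Wiberg bond orders in the IAO basis.

The place to look on the way up is the old ring bond against the gap between N2 and C7: at 25% of the stretch of the path in which the bonds change the electronic energy at B3LYP-D3(BJ)/def2-SVP in the gas phase is 52.0 kcal/mol above the minimum at the reactant end of the path, with N2-C7 at 2.26 Å (bond order 0.15), C7-C9 at 2.03 Å (0.67). The top of the climb comes out as a barrier of 56.6 kcal/mol in electronic energy above the minimum at the reactant end of the path at B3LYP-D3(BJ)/def2-SVP in the gas phase. A single-point check on the same geometries gives a barrier of 61.3 kcal/mol in electronic energy above the minimum at the reactant end of the path at ωB97M-V/def2-TZVP//B3LYP-D3(BJ)/def2-SVP in the gas phase. Concerning the height, the blind forecast of 30.0 kcal/mol for the barrier in electronic energy above the minimum at the reactant end of the path at B3LYP-D3(BJ)/def2-SVP in the gas phase lies 26.6 kcal/mol under the calculated value.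

Where does the top lie among the bond changes? The blind forecast that the transition state would be central does not hold: judged by how far the bond changes have come, the transition state is early.

Which of the two bonds moves ahead? On the sequence: the forecast that C7-C9 would change before N2-C7 along the path holds: along the path N2-C7 lags behind C7-C9. The forecast that the path would run in two stages does not hold: the path has a single stage.

What remains is the end of the stretch, where the six-membered ring is to be inspected at the same two atom pairs: at 100% of the stretch of the path in which the bonds change the electronic energy at B3LYP-D3(BJ)/def2-SVP in the gas phase is 10.3 kcal/mol below the minimum at the reactant end of the path, with N2-C7 at 1.48 Å (bond order 0.98), C7-C9 at 2.56 Å (0.01).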